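`CC(C)[C@@:7](C)([CH3:5])[N+:9](C)(C)[O-:4]`

Let us start with what has to change on the board. The H5-O4 bond forms, the H5-C5 bond breaks, the C7-N9 bond breaks, and C5-C7 rises to a double bond. We write the whole step out as `CC(C)[C@@:7](C)([CH3:5])[N+:9](C)(C)[O-:4]>>CC(C)[C:7](C)=[CH2:5].C[N:9](C)[OH:4]`. The reactant `CC(C)[C:7](C)([CH3:5])[N+:9](C)(C)[O-:4]` has a formal plus charge on N9 and a formal minus charge on O4. H5 is bonded to C5, a methyl carbon on C7, and C7 also bears N9, which holds O4. One molecule goes in and two come out, `C=C(C)C(C)C` and `CN(C)O`.

How high is the saddle point of this one step? And when we say "the barrier", which number do we mean: which kind of energy, and counted from which starting point?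

We need a convention before we write any number: unless something else is named, an energy here is an electronic energy at ωB97M-V/def2-TZVP on geometries from B3LYP-D3(BJ)/def2-SVP in the gas phase, and a barrier is counted from the reactant at its lowest located minimum. For this step the calculation finds a 23.4 kcal/mol barrier in electronic energy above the reactant at its lowest located minimum at ωB97M-V/def2-TZVP//B3LYP-D3(BJ)/def2-SVP in the gas phase.

What happens to that number as we walk away from the electronic energy, one kind of energy at a time? Next on the board goes a 19.4 kcal/mol barrier in electronic energy with zero-point energy above the reactant at its lowest located minimum at ωB97M-V/def2-TZVP//B3LYP-D3(BJ)/def2-SVP in the gas phase.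

The enthalpy of activation is the difference in enthalpy between the saddle point and the starting reactant, which is the electronic energy with the zero-point and thermal terms included. For this kind of energy we write down a 19.5 kcal/mol barrier in enthalpy above the reactant at its lowest located minimum at ωB97M-V/def2-TZVP//B3LYP-D3(BJ)/def2-SVP in the gas phase.

Then comes the free energy, where the calculation has a 19.0 kcal/mol barrier in free energy (harmonic, 1 atm) above the reactant at its lowest located minimum at ωB97M-V/def2-TZVP//B3LYP-D3(BJ)/def2-SVP in the gas phase. As a shift, going from electronic energy to free energy (harmonic, 1 atm) at B3LYP-D3(BJ)/def2-SVP in the gas phase lowers the barrier, counted from the reactant at its lowest located minimum, by 4.4 kcal/mol. Now we treat the low modes differently, and the entry becomes a 19.0 kcal/mol barrier in free energy (low modes after Grimme, 1 atm) above the reactant at its lowest located minimum at ωB97M-V/def2-TZVP//B3LYP-D3(BJ)/def2-SVP in the gas phase. We also change the standard state, and the harmonic treatment carries a 19.0 kcal/mol barrier in free energy (harmonic, 1 M) above the reactant at its lowest located minimum at ωB97M-V/def2-TZVP//B3LYP-D3(BJ)/def2-SVP in the gas phase. The other treatment of the low modes, at that same standard state, carries a 19.0 kcal/mol barrier in free energy (low modes after Grimme, 1 M) above the reactant at its lowest located minimum at ωB97M-V/def2-TZVP//B3LYP-D3(BJ)/def2-SVP in the gas phase.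

That leaves the zero of the count. Everything on the board so far starts from the reactant at its lowest located minimum. The path itself has a minimum of its own at the reactant end, and that is a second starting point. Counted from there, the saddle point stands at a 22.6 kcal/mol barrier in electronic energy above the minimum at the reactant end of the path at ωB97M-V/def2-TZVP//B3LYP-D3(BJ)/def2-SVP in the gas phase.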